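Notes for later: start from the ring of six reacting atoms at the saddle point, the ring in which the bonds of this step change. The reaction as drawn is `C[CH:7]=[CH2:5].CC(C)[C:8](N)([OH:4])[CH3:9]>>C[CH:7]([CH3:5])[CH3:9].CC(C)[C:8](N)=[O:4]`. A carbon-carbon bond forms, a carbon-hydrogen bond forms, a carbon-carbon bond breaks, a hydrogen-oxygen bond breaks, a carbon-oxygen single bond becomes a double bond and a carbon-carbon double bond becomes a single bond: this step and the other members of its class, steps that start from two molecules, taken from a public data set and computed anew, share this pattern of bonds. For the class it counts which bonds change and which of them share an atom, nothing else in the molecules; no member has more than 10 non-hydrogen atoms.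

One molecule is propene. Its inner alkene carbon C7 carries a methyl group and one hydrogen, and its terminal carbon C5 is a methylene end carrying two hydrogens. The other molecule is a hemiaminal built on a saturated carbon, C8, which carries four groups: an isopropyl group, an amino group, a hydroxyl group and a methyl group. The hydroxyl group is O4 with its hydrogen H4, and the methyl group is C9 with three hydrogens. C8 has no hydrogen of its own. Neither molecule has a formal charge.

On the propene side, C5-H4 forms at the methylene end, C7-C9 forms at the inner carbon, and C7-C5 drops to a single bond. On the hemiaminal side, O4-H4 breaks, C8-C9 breaks, and C8-O4 rises to a double bond. One product is isobutane, whose C7 now bears three methyl groups and one hydrogen, C5 having become a methyl carbon through its new bond to H4. The other is the primary amide of isobutyric acid, whose C8 bears the isopropyl group, the amino group and the doubly bonded O4.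

The two barriers told here count from the separated molecules; in this class two molecules meet at the saddle point; all at B3LYP-D3(BJ)/def2-SVP, geometries and harmonic frequencies too, as ideal gases at 298.15 K and 1 atm each. To the electronic barrier are added the changes in zero-point energy and thermal enthalpy and the entropy term, which is minus the temperature times the change in entropy. This step's barrier goes from 74.1 kcal/mol in electronic energy to 83.1 kcal/mol in free energy: by +9.0 kcal/mol. At the saddle point the two partners travel and tumble as one body; the free motion that is lost shows in the entropy term, +12.6 kcal/mol by itself. 67 steps counted for the class: a median correction of +9.3 kcal/mol, four in five between +7.6 kcal/mol and +10.8 kcal/mol; this step's correction lies inside that range. An estimate for a further step of the class: its electronic barrier and 9.3 kcal/mol on top, give or take 1.7 kcal/mol; at least four counted steps in five bear that out. Applied here the rule yields 83.4 kcal/mol, the calculation 83.1 kcal/mol; that leaves 0.3 kcal/mol, which is inside the margin. B3LYP-D3(BJ)/def2-SVP puts this step's electronic barrier too low: on the same geometries ωB97M-V/def2-TZVP gives 85.3 kcal/mol.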